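`CO[c:4]1o[cH:8][cH:2][cH:5]1.FC(F)[CH:9]=[O:6]`

Start with what you can read off the drawing. C4 of the five-membered ring carries a methoxy group and sits next to the ring oxygen. C8, on the other side of that oxygen, carries only a hydrogen. C9 is the aldehyde carbon, double-bonded to O6, and it carries a difluoromethyl group. Here is the step: `CO[c:4]1o[cH:8][cH:2][cH:5]1.FC(F)[CH:9]=[O:6]>>CO[C@:4]12O[C@H:8]([CH:2]=[CH:5]1)[O:6][C@@H:9]2C(F)F`. The step drawn here, read from left to right, is a hetero-Diels-Alder reaction of a diene with a heterodienophile.

Which bonds change? Two bonds form, C4-C9 and C8-O6. C9-O6 drops to a single bond. C4-C5 and C2-C8 each drop to a single bond, and C5-C2 rises to a double bond. The ring oxygen ends up as a bridge in the bicyclic product.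

What barrier should these structures give? The forecaster reasoned that the methoxy group should make the ring a better donor and that the difluoromethyl group should make the carbonyl carbon more electrophilic. It reasoned that joining C9 to C4 rather than to C8 would exploit that polar help only in part. The forecaster argued that losing the stabilisation of the intact ring would cost real energy at the transition state.

And the overall energy? The forecaster reasoned that a ketal at C4 and an acetal at C8 should stabilise the product. It reasoned that the small bridged bicycle, the lost ring stabilisation and the broken carbon-oxygen double bond should all cost energy. The forecaster judged that these terms would nearly cancel and that the product would end below the separated reactants.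

Now to the calculation, and first to its convention: energies are given in electronic energy at ωB97M-V/def2-TZVP//B3LYP-D3(BJ)/def2-SVP in the gas phase and a barrier is counted from the separated molecules, unless something else is named. The calculation gives a 17.9 kcal/mol barrier at ωB97M-V/def2-TZVP//B3LYP-D3(BJ)/def2-SVP in the gas phase, in electronic energy, above the separated molecules. The blind forecast of 24.0 kcal/mol for the barrier in electronic energy above the separated molecules at ωB97M-V/def2-TZVP//B3LYP-D3(BJ)/def2-SVP in the gas phase was 6.1 kcal/mol too high.

Is that the only number you can call the barrier? Go through the kinds of energy. Zero-point energy is the vibrational energy that a molecule keeps even in its lowest vibrational state. With it included you have a 19.4 kcal/mol barrier at ωB97M-V/def2-TZVP//B3LYP-D3(BJ)/def2-SVP in the gas phase, in electronic energy with zero-point energy, above the separated molecules. Enthalpy comes next, with an 18.5 kcal/mol barrier at ωB97M-V/def2-TZVP//B3LYP-D3(BJ)/def2-SVP in the gas phase, in enthalpy, above the separated molecules. Free energy is the next kind, and there you find a 33.2 kcal/mol barrier at ωB97M-V/def2-TZVP//B3LYP-D3(BJ)/def2-SVP in the gas phase, in free energy (harmonic, 1 atm), above the separated molecules. Now change the treatment of the low modes, and you have a 33.5 kcal/mol barrier at ωB97M-V/def2-TZVP//B3LYP-D3(BJ)/def2-SVP in the gas phase, in free energy (low modes after Grimme, 1 atm), above the separated molecules. Change the standard state too, and you arrive at a 31.6 kcal/mol barrier at ωB97M-V/def2-TZVP//B3LYP-D3(BJ)/def2-SVP in the gas phase, in free energy (low modes after Grimme, 1 M), above the separated molecules.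

Where does the count begin? So far it began at the separated molecules. What if you begin at the complex? Then the same saddle point stands at a 20.4 kcal/mol barrier at ωB97M-V/def2-TZVP//B3LYP-D3(BJ)/def2-SVP in the gas phase, in electronic energy, above the complex of the two partners.

Where does the step lead? The step has a reaction energy of -6.5 kcal/mol at ωB97M-V/def2-TZVP//B3LYP-D3(BJ)/def2-SVP in the gas phase, in electronic energy, between the separate, relaxed molecules of the two sides. The blind forecast of -4.0 kcal/mol for the reaction energy in electronic energy between the separate, relaxed molecules of the two sides at ωB97M-V/def2-TZVP//B3LYP-D3(BJ)/def2-SVP in the gas phase was 2.5 kcal/mol too high. It has a reaction energy of -3.5 kcal/mol at ωB97M-V/def2-TZVP//B3LYP-D3(BJ)/def2-SVP in the gas phase, in electronic energy, between the minima at the two ends of the path. It also has a reaction energy of 3.4 kcal/mol at B3LYP-D3(BJ)/def2-SVP in the gas phase, in electronic energy, between the minima at the two ends of the path.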